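`F[C:3]([CH:9]=[CH2:4])=[CH2:2].O=C1C=C(Cl)C(=O)[CH:6]=[CH:5]1>>O=C1C=C(Cl)C(=O)[C@@H:6]2[CH2:4][CH:9]=[C:3](F)[CH2:2][C@H:5]12`

`C[C:3]([CH:9]=[CH2:4])=[CH2:2].O=C1C=C(Cl)C(=O)[CH:6]=[CH:5]1>>C[C:3]1=[CH:9][CH2:4][C@H:6]2C(=O)C(Cl)=CC(=O)[C@H:5]2[CH2:2]1`

As drawn, from left to right, either reaction is a Diels-Alder reaction.

In the fluoro member and the methyl member alike, the dienophile is one and the same molecule, a chlorobenzoquinone: a six-membered ring with two carbonyl groups opposite each other and two ring double bonds. One of these, between C5 and C6, carries only hydrogens and is the one that reacts; the other carries the chlorine and stays untouched. The partner in each case is a butadiene whose four carbons run C2, C3, C9, C4. Two bonds form, C4-C6 and C2-C5, and none breaks. C6-C5 drops to a single bond, as do C3-C2 and C4-C9, while C9-C3 rises to a double bond. The one group that is changed is the group on C3: fluorine in the fluoro member, and a methyl group in the methyl member, whose diene is isoprene. C3 gains no new bond itself; it is bonded directly to C2, an atom that does. Each product holds a new six-membered ring of C2, C3, C9, C4, C6 and C5, fused to the quinone ring along C6-C5, with the group on C3 now on a ring double bond and the chlorine still in place.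

No lower barrier is named where the two lie within 1.0 kcal/mol; either member's barrier starts from the separated molecules; the geometries come from B3LYP-D3(BJ)/def2-SVP for both levels; all barriers here are electronic energies in the gas phase. Each member's transition state is the exo one; the endo paths are not compared here.

For the fluoro member the barrier at B3LYP-D3(BJ)/def2-SVP is 10.7 kcal/mol, for the methyl member it is 9.1 kcal/mol, a gap of 1.6 kcal/mol with the methyl member as the lower.

At ωB97M-V/def2-TZVP the calculation gives 17.1 kcal/mol for the fluoro member and 15.8 kcal/mol for the methyl member; the gap is 1.3 kcal/mol, and the lower barrier is the methyl member's.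

The barriers move by +6.4 kcal/mol for the fluoro member and by +6.7 kcal/mol for the methyl member between B3LYP-D3(BJ)/def2-SVP and ωB97M-V/def2-TZVP; with its sign, as the methyl member's barrier less the fluoro member's, the gap reads -1.6 kcal/mol and then -1.3 kcal/mol: a move of 0.3 kcal/mol.

Across 3,504 counted pairs of 3,747 reactions in this class, 6.8 kcal/mol is the median size of a barrier's move and 0.4 kcal/mol that of a gap's; eight of ten gaps move by 0.8 kcal/mol or less; among the 2,050 pairs with a called gap at B3LYP-D3(BJ)/def2-SVP the order is the same at ωB97M-V/def2-TZVP for 1,708, the other way round for 3 and too close to call for 339; the count holds this pair too.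

When a further pair of the class is taken up, the gap at ωB97M-V/def2-TZVP is usually found within 0.8 kcal/mol of the gap at B3LYP-D3(BJ)/def2-SVP; a barrier by itself moves by 6.8 kcal/mol in the median, at least twice as far as a gap (0.4 kcal/mol); the 0.8 kcal/mol comes from the spread of the gaps' moves and holds nothing of the error of either level.

This pair's own move of the gap, 0.3 kcal/mol, lies within the 0.8 kcal/mol of eight in ten; the order of the two holds, with the methyl member the lower at B3LYP-D3(BJ)/def2-SVP as at ωB97M-V/def2-TZVP.

How often such an estimate holds was counted on some computed cases of the class; for further cases it may hold less often.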